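Two bonds have to change in `C[CH2:3][N+:6](=C(N)N)[O-:7]>>C[CH2:3][O:7][N:6]=C(N)N`: C3-O7 forms and C3-N6 breaks. A class here gathers steps in which the same bonds change; in this step a carbon-oxygen bond forms and a carbon-nitrogen bond breaks; its fellow members are steps that start from one molecule, from a public data set, recomputed here. For the class it counts which bonds change and which of them share an atom, nothing else in the molecule; no member has more than 10 non-hydrogen atoms.

The starting material, `C[CH2:3][N+:6]([O-:7])=C(N)N`, is one overall neutral molecule with two formal charges in it. N6 carries the positive charge and has three neighbours: the ethyl carbon C3, the oxygen O7, and a carbon joined to it by a double bond. O7 carries the negative charge, has N6 as its one neighbour and bears no hydrogen. C3 is a methylene carbon with two hydrogens and a methyl group on it. The double-bonded carbon on N6 bears two amino groups and no hydrogen of its own. Read along the chain of reacting atoms, the order is C3, N6, O7, with N6 in the middle and C3 the atom shared by both changing bonds. The ethyl group therefore has one atom to travel, from N6 to the oxygen bonded next to it. In `C[CH2:3][O:7][N:6]=C(N)N` the new bond is C3-O7: O7 now bears the ethyl group, N6 has two neighbours, and neither atom carries a formal charge.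

Electronic energies in the gas phase, barriers from the minimum at the reactant end of the path; both levels on geometries from B3LYP-D3(BJ)/def2-SVP.

From B3LYP/def2-SVP to B3LYP-D3(BJ)/def2-SVP this step's barrier goes from 63.9 kcal/mol to 64.7 kcal/mol: by +0.8 kcal/mol. The 145 steps of its class computed alike show +0.8 kcal/mol in the median for that change, eight of ten between +0.2 kcal/mol and +1.2 kcal/mol: this step lies inside that span. The barrier at B3LYP-D3(BJ)/def2-SVP of a next step computed alike is estimated by its barrier at B3LYP/def2-SVP with the class's median added, give or take 0.6 kcal/mol: it held in eight of ten or more of these steps. Left as it stands, this step's 63.9 kcal/mol at B3LYP/def2-SVP lies 0.8 kcal/mol from its barrier at B3LYP-D3(BJ)/def2-SVP; once the median is added the distance is 0.0 kcal/mol (the sum: 64.7 kcal/mol): within the allowance. This step is one of the 145 steps counted.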